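The starting structure `CO[C:9]1=[C:1](OC)[C@H:8](C)[C:2]1=O` is a ring of four carbon atoms. C2 bears the carbonyl oxygen, and its neighbour C8 bears a methyl group and a hydrogen. C1 and C9 each carry a methoxy group, and the ring double bond joins them. C8 is the one stereocentre of the ring, and the second path is written from the drawing with C8 in the opposite sense, `COC1=C(OC)[C@@H](C)C1=O`. The two drawings are mirror images, and either enantiomer can take either path.

Which bonds change? On the Z-alkene path the step is `CO[C:9]1=[C:1](OC)[C@H:8](C)[C:2]1=O>>CO[C:9](/[C:1](OC)=[CH:8]/C)=[C:2]=O`, and the E-alkene path changes the same bonds. C2-C8 breaks, and the ring is open. C1-C8 rises to a double bond, C9-C1 drops to a single bond, and C2-C9 rises to a double bond. C2 ends up as the central carbon of a ketene, with its oxygen on one side and C9 on the other. C8 ends up in a new alkene, still bearing its methyl group and its hydrogen.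

What then separates the two paths? The fork lies in the geometry of the new double bond, and each path goes by the name of its alkene. The Z-alkene path leads to `C/[CH:8]=[C:1](\OC)[C:9](=[C:2]=O)OC`, and the E-alkene path leads to `C/[CH:8]=[C:1](/OC)[C:9](=[C:2]=O)OC`. These two products differ only in the arrangement of the groups about C1-C8.

What would one expect from the structures alone? The forecaster reasoned that the two paths would differ in the sense of the twist that opens the ring. It thought that the methyl on C8 would swing outward on the way to the Z-alkene and inward on the way to the E-alkene. The forecaster argued that an inward methyl would push its filled orbitals into overlap with the antibonding combination along the breaking C2-C8, but it mistook the orbital, as the unfavourable overlap is with that bond's filled bonding orbital. It reasoned that an outward methyl would leave the inward position to hydrogen at no cost. An inward methyl should also come close to C9 and its methoxy group. The forecaster expected that the Z-alkene path would have the lower barrier, and it guessed a gap of definite size between the two.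

Energies are given in electronic energy at ωB97M-V/def2-TZVP//B3LYP-D3(BJ)/def2-SVP in the gas phase, unless something else is named, and a barrier is counted from the reactant at its lowest located minimum. On the order of the two paths, the blind forecast that the Z-alkene path would have the lower barrier holds: the barrier in electronic energy above the reactant at its lowest located minimum at ωB97M-V/def2-TZVP//B3LYP-D3(BJ)/def2-SVP in the gas phase on the E-alkene path, 33.9 kcal/mol, is higher than that on the Z-alkene path, 30.8 kcal/mol. The blind forecast of 3.5 kcal/mol for the gap by which the Z-alkene path would lie below the other, both barriers taken in electronic energy above the reactant at its lowest located minimum at ωB97M-V/def2-TZVP//B3LYP-D3(BJ)/def2-SVP in the gas phase, came out 0.4 kcal/mol too large, which counts as a hit.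

How do the two paths stand once their saddle points are set side by side? In the calculation, the Z-alkene path is favoured over the E-alkene path, of the paths computed. The barrier in electronic energy above the reactant at its lowest located minimum at ωB97M-V/def2-TZVP//B3LYP-D3(BJ)/def2-SVP in the gas phase of the E-alkene path lies 3.1 kcal/mol above that of the Z-alkene path.

What of the far side of the step, the two open products? The reaction energy in electronic energy between the separate, relaxed molecules of the two sides at ωB97M-V/def2-TZVP//B3LYP-D3(BJ)/def2-SVP in the gas phase on the Z-alkene path, 16.6 kcal/mol, and that on the E-alkene path, 17.3 kcal/mol, are about the same.

And the saddle points themselves? The charges are IAO charges and the bond orders are of Wiberg's kind, in the IAO basis, at B3LYP-D3(BJ)/def2-SVP. The transition state is late in both paths. At the bond that opens the ring, the two paths are about the same in the share of its change in bond order that C2-C8 has made, the charge on C2 and the charge on C8, all at the transition state.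

The method behind the geometries has its own pair of barriers, and the barrier in electronic energy above the reactant at its lowest located minimum at B3LYP-D3(BJ)/def2-SVP in the gas phase on the E-alkene path, 30.2 kcal/mol, is higher than that on the Z-alkene path, 26.6 kcal/mol.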